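`FC(F)(F)[C:9]#[N+:5][O-:2].C[C:4]1=[CH:1]CCCC1=O>>C[C@@:4]12C(=O)CCC[C@@H:1]1[C:9](C(F)(F)F)=[N:5][O:2]2`

`FC(F)(F)[C:9]#[N+:5][O-:2].O=C1CCC[CH:1]=[C:4]1F>>O=C1CCC[C@H:1]2[C:9](C(F)(F)F)=[N:5][O:2][C@@:4]12F`

Each of the two reactions drawn here, read from left to right, is a 1,3-dipolar cycloaddition of a nitrile oxide to an alkene.

One swap separates the two drawings: the methyl member has a methyl group on C4 of the ring ketone, and the fluoro member has a fluorine atom on that carbon. Everything else in the reactants is identical, including the nitrile oxide. In that molecule, O2 is bonded to N5, N5 is triple-bonded to C9, and C9 carries a trifluoromethyl group. Formal charges: plus on N5, minus on O2.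

The other partner is a cyclohexenone, a six-membered ring with a ketone and one ring double bond, C1-C4. C4 is bonded directly to the ketone carbon. C1 carries one hydrogen and is bonded to a ring methylene.

Two bonds form in each reaction: C9-C1 and O2-C4. No bond breaks. C1-C4 drops to a single bond, and C9-N5 is drawn triple in the reactant and double in the product. The varied group is thus attached directly to an atom that gains a bond.

Each product is a fused bicycle with no formal charges: the six-membered ketone ring shares C1-C4 with a new five-membered ring made of C1, C9, N5, O2 and C4. The trifluoromethyl group stays on C9.

A gap is called only where it is larger than 1.0 kcal/mol; both members' barriers are counted from the separated molecules; the level and the medium stay the same throughout: B3LYP-D3(BJ)/def2-SVP, in the gas phase; both kinds of energy rest on the geometries computed at B3LYP-D3(BJ)/def2-SVP, and the harmonic frequencies are computed there too; 298.15 K and 1 atm, ideal gas, are the conditions of the free energies; at the saddle point the two molecules move as one: of two molecules' translation and rotation only one molecule's is left, and the free energy counts that loss where the electronic energy does not.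

The methyl member's barrier stands at 4.8 kcal/mol and the fluoro member's at 7.1 kcal/mol in electronic energy; the methyl member's is the lower by 2.3 kcal/mol.

In free energy the calculation gives 18.5 kcal/mol for the methyl member and 21.0 kcal/mol for the fluoro member; between the two lies a gap of 2.5 kcal/mol, the methyl member being the lower.

The methyl member's barrier moves by +13.7 kcal/mol from electronic energy to free energy, the fluoro member's by +13.9 kcal/mol: the gap (the fluoro member's barrier less the methyl member's) goes from +2.3 kcal/mol to +2.5 kcal/mol and so moves by 0.2 kcal/mol.

With 781 pairs of 884 reactions of this class counted, the sizes of the moves have these medians: 13.0 kcal/mol for a barrier, 0.4 kcal/mol for a gap; for eight of ten gaps the move is 0.8 kcal/mol or less; 445 of the pairs have a gap that is called in electronic energy: in free energy the order is kept in 367 of these, turned round in none and too close to call in 78; the count holds this pair too.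

When a further pair of the class is taken up, the gap in electronic energy carries over to free energy as it is, within 0.8 kcal/mol in eight cases of ten; a barrier by itself moves by 13.0 kcal/mol in the median, at least twice as far as a gap (0.4 kcal/mol); these numbers leave aside how near the harmonic treatment comes to the truth.

For this pair the gap's move is 0.2 kcal/mol: within the 0.8 kcal/mol of eight in ten; the order of the two holds, with the methyl member the lower in electronic energy as in free energy.

How often such an estimate holds was counted on some computed cases of the class; for further cases it may hold less often.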